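`c1ccc([C:2]2=[CH:3][C:1](=[O:10])[C:4](=[O:5])[O:9]2)c(C2OCCO2)c1>>c1ccc([C:2]([CH:3]=[C:1]=[O:10])=[O:9])c(C2OCCO2)c1.[C-:4]#[O+:5]`

`CC(=O)Oc1ccccc1[C:2]1=[CH:3][C:1](=[O:10])[C:4](=[O:5])[O:9]1>>CC(=O)Oc1ccccc1[C:2]([CH:3]=[C:1]=[O:10])=[O:9].[C-:4]#[O+:5]`

Read from left to right, both reactions drawn here are of one class: each is a loss of carbon monoxide from a furan-2,3-dione to an alpha-oxoketene.

The 1,3-dioxolan-2-yl member and the acetoxy member share one reacting core: a five-membered ring made of C2, C3, C1, C4 and the ring oxygen O9. In this ring, C3-C2 is drawn as a double bond, C1 carries the carbonyl oxygen O10, and C4 carries the carbonyl oxygen O5. C3 bears one hydrogen, and C2 bears a benzene ring. Two bonds break in both reactions, O9-C4 and C4-C1, and no bond forms between atoms that were unbonded in the reactant. C4 leaves with O5 as carbon monoxide. In the same step, C4-O5 rises to a triple bond and the ring opens to a chain: O9-C2 rises to a double bond, C3-C2 drops to a single bond, and C1-C3 rises to a double bond. The organic product of each reaction has C2 as a ketone carbon bearing O9 and the benzene ring, joined through C3 to the ketene carbon C1, with O10 at the end of the chain. The one changed group stands on the benzene ring, on the carbon adjacent to the one bonded to C2. In the 1,3-dioxolan-2-yl member, that group is a saturated five-membered ring with two oxygens, attached through the carbon between them. In the acetoxy member, a ring-bound oxygen carries a carbonyl carbon with a methyl group. The group stands on no reacting atom and next to none; it is further off, three bonds from C2.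

No lower barrier is named where the two lie within 1.0 kcal/mol; no structure is optimised anew in the solvent model: the geometries are the gas-phase ones; every barrier below is an electronic energy at B3LYP-D3(BJ)/def2-SVP; the two barriers have one kind of zero: the reactant at its lowest located minimum. In the gas phase one finds a barrier of 29.9 kcal/mol for the 1,3-dioxolan-2-yl member and of 28.6 kcal/mol for the acetoxy member, a gap of 1.3 kcal/mol with the acetoxy member as the lower. In a conductor-like polarizable continuum model of toluene the calculation gives 31.4 kcal/mol for the 1,3-dioxolan-2-yl member and 30.4 kcal/mol for the acetoxy member; at 1.0 kcal/mol apart the two are too close to call. Between the gas phase and the conductor-like model of toluene the two barriers move by +1.5 kcal/mol (the 1,3-dioxolan-2-yl member) and +1.8 kcal/mol (the acetoxy member); the gap, the acetoxy member's barrier less the 1,3-dioxolan-2-yl member's, goes from -1.3 kcal/mol to -1.0 kcal/mol: a move of 0.3 kcal/mol. Taking the counted pairs of the class together, 345 pairs of 238 reactions, by size, the median move is 1.6 kcal/mol for a barrier and 0.2 kcal/mol for a gap, and eight gaps of ten move by 0.5 kcal/mol or less; where the gap is called in the gas phase, in 196 pairs, the order holds in the conductor-like model of toluene in 185, turns in none and is too close to call in 11; the count holds this pair too. Should a further pair of this class come up, carry the gap over from the gas phase to the conductor-like model of toluene unchanged and allow 0.5 kcal/mol, which covers eight cases of ten; a single barrier is another matter: its median move, 1.6 kcal/mol, is at least twice the gap's, 0.2 kcal/mol; none of these numbers says how accurate the continuum model is. The gap of this pair moves by 0.3 kcal/mol, which lies within the 0.5 kcal/mol of eight in ten; the order of the two is called in the gas phase and too close to call in the conductor-like model of toluene.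

How often such an estimate holds was counted on some computed cases of the class; for further cases it may hold less often.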